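Nothing is taken on trust here, so begin with the reactant as drawn, with every bond still in its place: `O=[N+]([O-])c1cccc([C@H:8]2[CH:3]=[CH:1][CH:5]=[CH:4]2)c1`. A five-membered carbon ring hangs on a benzene ring that also carries a nitro group. The ring atom C8 holds the aryl group and the hydrogen H8. Its two ring neighbours are C3 and C4. Two double bonds are drawn in the small ring, one between C3 and C1, one between C5 and C4.

The product is `O=[N+]([O-])c1cccc([C:8]2=[CH:3][CH:1]=[CH:5][CH2:4]2)c1`. Here the former H8 stands on C4, the neighbour of C8. Read off the two drawings, H8-C8 breaks and H8-C4 forms. The double bonds are redrawn as well: C8-C3 rises to a double bond and C1-C5 rises to a double bond, while C3-C1 drops to a single bond and C5-C4 drops to a single bond. The whole change is `O=[N+]([O-])c1cccc([C@H:8]2[CH:3]=[CH:1][CH:5]=[CH:4]2)c1>>O=[N+]([O-])c1cccc([C:8]2=[CH:3][CH:1]=[CH:5][CH2:4]2)c1`.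

What has to be known? Where does H8 stand between its two carbons at each place on the way? How high is the top of the path, and where does it lie? Do the bond changes come in one go or in separate episodes?

Two conventions are needed for any of this to mean something. On energies, the level is B3LYP-D3(BJ)/def2-SVP in the gas phase and the energies are given in electronic energy, unless something else is named; a barrier is counted from the minimum at the reactant end of the path. On the strength of a bond, the bond orders are of Wiberg's kind, in the IAO basis.

Now look at H8 and its two carbon partners near the reactant end. In the calculation, 6% into the stretch of the path in which the bonds change, the electronic energy at B3LYP-D3(BJ)/def2-SVP in the gas phase stands at 9.4 kcal/mol above the minimum at the reactant end of the path; H8-C4 is 1.90 Å long (bond order 0.03), H8-C8 is 1.13 Å long (0.82).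

The next thing to ask about is the top of the path, again with an eye on both distances from H8. There, 51% into that stretch the energy stands at 23.3 kcal/mol; H8-C4 is 1.34 Å long (bond order 0.40), H8-C8 is 1.29 Å long (0.46). As to its place, the transition state lies at 51% of the stretch of the path in which the bonds change, and judged by how far the bond changes have come, the transition state is central.

How does each bond to H8 progress on its own scale? The computed bond orders say that H8-C8 reaches half of its change at 51% of the stretch of the path in which the bonds change. For the other bond, H8-C4 reaches half of its change at 54% of that stretch. On the question of episodes, along the path the bonds change in one stage.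

How high is the climb, then? The path itself has a barrier of 23.3 kcal/mol in electronic energy above the minimum at the reactant end of the path at B3LYP-D3(BJ)/def2-SVP in the gas phase. A sceptic asks for a second opinion on the same geometries, and that opinion is a barrier of 24.6 kcal/mol in electronic energy above the minimum at the reactant end of the path at ωB97M-V/def2-TZVP//B3LYP-D3(BJ)/def2-SVP in the gas phase.

What remains is the product end, where the thing to inspect is once more H8 between C4 and C8. In the computed path, 97% into the stretch of the path in which the bonds change, the electronic energy at B3LYP-D3(BJ)/def2-SVP in the gas phase stands at 2.1 kcal/mol above the minimum at the reactant end of the path; H8-C4 is 1.13 Å long (bond order 0.85), H8-C8 is 1.84 Å long (0.04).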